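`[BH3-:3][NH3+:8].C/[N:2]=[CH:7]/c1ccco1`

Hydrogens alone sit on B3 and N8, a methyl group stands on N2 and a furan ring stands on C7 in the reaction `[BH3-:3][NH3+:8].C/[N:2]=[CH:7]/c1ccco1>>[BH2:3][NH2:8].C[NH:2][CH2:7]c1ccco1`.

The step drawn here, read from left to right, is a transfer of two hydrogens from an amine borane to an imine.

What does the amine borane offer? B3 and N8 are joined by a single bond, and each of the two atoms bears three hydrogens. B3 carries a formal minus charge and N8 a formal plus charge. Two of the six hydrogens move: call them H3 on B3 and H8 on N8. The other four stay on their atoms.

What does the imine offer? N2 is joined to the methyl group and, by a double bond, to C7, and it bears no hydrogen. C7 bears one hydrogen and is joined to the furan through the ring carbon next to the ring oxygen. The furan has five ring atoms, four carbons and one oxygen, and none of its bonds stands among those that change.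

Which bonds change? Two bonds break and two form. H8-N8 breaks and H8-N2 forms, so the hydrogen from the nitrogen of the amine borane ends on the nitrogen of the imine. B3-H3 breaks and H3-C7 forms, so the hydrogen from boron ends on the carbon of the imine. In the same step C7-N2 drops to a single bond.

What is new in the products? The imine has become an amine: N2 now bears the former H8, and C7 now bears the former H3 beside its own hydrogen. In the other product, B3 and N8 each bear two hydrogens and the formal charges are gone. B3-N8 is drawn as a single bond on both sides.

Both barriers count from the separated molecules, at B3LYP-D3(BJ)/def2-SVP, with geometries and harmonic frequencies of that level, as ideal gases at 298.15 K and 1 atm each; in this class two molecules meet at the saddle point. A Gibbs free energy of activation adds to the electronic barrier the changes in zero-point energy, thermal enthalpy and, times minus the temperature, entropy. This reaction's barrier: 6.7 kcal/mol in electronic energy, 15.7 kcal/mol in free energy; the correction is +9.0 kcal/mol. The entropy term alone comes to +11.7 kcal/mol: at the saddle point two molecules move as one unit, and free motion has turned into vibration. Four in five of 51 counted reactions of the class show a correction from +9.1 kcal/mol to +11.7 kcal/mol, median +10.0 kcal/mol; here it lies under that range. A margin of 1.7 kcal/mol around the electronic barrier plus 10.0 kcal/mol took in at least four in five of these reactions: keep it for a further reaction. This reaction's own sum, 16.7 kcal/mol, misses the computed 15.7 kcal/mol by 1.0 kcal/mol: inside the margin; the margin is the longer of that range's two sides from the median, so a reaction beyond the end nearer the median can still lie inside it. B3LYP-D3(BJ)/def2-SVP puts this step's electronic barrier too low: on the same geometries ωB97M-V/def2-TZVP gives 13.8 kcal/mol.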